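Notes to self on one step, kept for later. The forecaster saw the structures, the bonds that change, the level and the medium. It saw no number of the calculation: no energy, no length, no charge.

The step as drawn is `C[C:1](C)=[O+:3][O-:8].Fc1cccc(C[OH:5])c1>>C[C:1](C)([O:3][OH:8])[O:5]Cc1cccc(F)c1`. The step drawn here, read from left to right, is a gas-phase addition of the O-H bond of a single water or alcohol molecule across a carbonyl oxide. Partner A is `C[C:1](C)=[O+:3][O-:8]`, which bears C1, O3 and O8, and partner B is `[OH:5]Cc1cccc(F)c1`, which bears O5 and H5.

Read the drawing slowly. In partner A, C1 carries two methyl groups and a double bond to O3, O3 bears the formal plus charge, and O8 at the end of the chain bears the formal minus charge. In partner B, O5 carries H5 and a benzylic carbon, and the ring has its fluorine meta to that carbon. Two bonds form and one breaks: C1-O5 forms, O8-H5 forms, O5-H5 breaks. In the drawing, C1-O3 drops to a single bond. The product has O5 and O3 both on C1, with the former H5 now on O8.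

The forecaster reasoned that partner A was strongly polarized, with an electrophilic carbon and a basic terminal oxygen. It reasoned that the attack of O5 on C1 and the transfer of H5 to O8 would reinforce each other. The forecaster judged that partner A was highly reactive and that the reaction was strongly exothermic. An early transition state was expected on those two counts. The forecaster expected C1-O5 to be long at that point. O5-H5 should be only modestly stretched there. The two methyl groups on C1 should stabilize partner A slightly and should raise the barrier. The meta fluorine should have only a minor net effect on O5. The forecaster expected a barrier above the separated molecules even with a complex of the partners below them.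

Now to the energies. Unless something else is named, an energy here is an electronic energy at PBE0-D3(BJ)/def2-TZVP on geometries from B3LYP-D3(BJ)/def2-SVP in the gas phase, and a barrier is counted from the separated molecules.

Over the whole step there is a -40.3 kcal/mol reaction energy in electronic energy between the separate, relaxed molecules of the two sides at PBE0-D3(BJ)/def2-TZVP//B3LYP-D3(BJ)/def2-SVP in the gas phase. Next, the height of the transition state. Starting from the complex, the calculation gives a barrier of 9.0 kcal/mol in electronic energy above the complex of the two partners at PBE0-D3(BJ)/def2-TZVP//B3LYP-D3(BJ)/def2-SVP in the gas phase. Starting from the separated molecules, the step has a barrier of -2.3 kcal/mol in electronic energy above the separated molecules at PBE0-D3(BJ)/def2-TZVP//B3LYP-D3(BJ)/def2-SVP in the gas phase. The blind forecast of 11.0 kcal/mol for the barrier in electronic energy above the separated molecules at PBE0-D3(BJ)/def2-TZVP//B3LYP-D3(BJ)/def2-SVP in the gas phase lies 13.3 kcal/mol over the calculated value. The separated molecules first bind to a complex that lies 11.3 kcal/mol below them; the saddle point lies above that complex and below the separated molecules: hence the minus sign.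

What does the transition state cost each partner in distortion? The electronic distortion energy of partner A at B3LYP-D3(BJ)/def2-SVP in the gas phase, 18.5 kcal/mol, is larger than that of partner B, 9.7 kcal/mol. Against that stands an electronic interaction energy of -36.1 kcal/mol between the two distorted partners at the transition state at B3LYP-D3(BJ)/def2-SVP in the gas phase. For the frontier orbitals, the gap from the HOMO of partner A to the LUMO of partner B at B3LYP-D3(BJ)/def2-SVP, 5.4 eV, and the gap from the HOMO of partner B to the LUMO of partner A at B3LYP-D3(BJ)/def2-SVP, 5.2 eV, are about the same.

Now the geometry, one bond at a time. Take the new carbon-oxygen bond. The optimised structure has C1-O5 at 2.01 Å at the transition state. The forecast of 1.90 Å for C1-O5 is 0.11 Å shorter than the calculated value and counts as a hit. For comparison, the path ends with C1-O5 at 1.42 Å at the product end of the path.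

Then the bond that H5 starts on. The path opens with O5-H5 at 0.99 Å at the reactant end of the path, and the optimised structure has O5-H5 at 1.09 Å at the transition state. The forecast of 1.05 Å for O5-H5 is 0.04 Å shorter than the calculated value and counts as a hit.

At O8 the computed structure has O8-H5 at 1.43 Å, and the path closes with O8-H5 at 0.98 Å at the product end of the path. Side by side, O8-H5 at the transition state, 1.43 Å, is longer than O5-H5, 1.09 Å.

Lengths alone leave open how far each bond has come, so the next thing to look at is electronic. Charges are IAO charges and bond orders are Wiberg bond orders in the IAO basis, at B3LYP-D3(BJ)/def2-SVP.

The bond order of C1-O5 at the transition state, 0.33, and that of O8-H5, 0.30, are about the same. The bond that H5 is leaving has an O5-H5 bond order of 0.58 at the transition state, and the old double bond at the carbon has a C1-O3 bond order of 1.33.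

What about charge passing between the partners? Partner B has given up 0.04 e of charge at the transition state, and partner A has taken up 0.04 e of charge at the transition state.

How far has each bond come on its own scale? C1-O5 stands at 35% of its change in bond order at the transition state; O8-H5 stands at 25% of its change in bond order; O5-H5 stands at 23% of its change in bond order. For the two bonds to H5, O8-H5 and O5-H5 are about equally far along at the transition state, and along the path O8-H5 and O5-H5 change together. Over the whole path, along the path the bonds change in one stage. The three forming and breaking bonds have made 28% of their change in bond order on average at the transition state. The blind forecast that the transition state would be early holds: this is an early transition state.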